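Let us put on the board what the forecaster could see: the reactant `C[C:1]1=[N:3][O:8][C:7](C)([C:9](=O)O)C1`, the product `C[C-:7]1C[C@:1](C)([C:9](=O)O)[N:3]=[O+:8]1`, the list of bonds that change, and the question. What it could not see is any number. The ring has five members. C7 bears a methyl group, the ring oxygen O8 and the acid carbon C9. C1 bears a methyl group and a double bond to N3. A ring methylene joins C1 and C7 on one side, N3 and O8 on the other. C7-C9 breaks and C9-C1 forms, so the carboxyl group moves across the ring, and the product as drawn carries a negative formal charge on C7 and a positive one on O8.

Now the reasoning. The forecaster reasoned that C9 would have to bridge C1 and C7 at once in a tight arrangement. It reasoned that the electron pair left at C7 would find no good place to go, so the charge-separated product should lie high above the reactant. It argued that the methyl groups and the acid group would help little, and that no surrounding medium would soften the separation of charge. From all this the forecaster expected a very high barrier. With such a product, the forecaster thought the transition state should look like the product. On the distances, the forecaster reasoned from the separation of C1 and C7 across the ring that the bridging carbon would sit at alike distances from both, and that the breaking bond would be the slightly shorter of the two.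

We turn to the calculation, geometry ahead of energy. We start from C7-C9 measuring 1.55 Å at the reactant end of the path. At the saddle point the calculation gives 1.99 Å for C9-C1 and 2.30 Å for C7-C9 at the transition state, and the reacting atoms form a ring of four there. One convention for the next numbers: by bond order is meant the Wiberg bond order in the IAO basis, by charge the IAO charge, at B3LYP-D3(BJ)/def2-SVP. The calculation gives C9-C1 with a bond order of 0.44 at the transition state and C7-C9 with a bond order of 0.28. As for the course of the path, the path runs in one stage.

For the energies we need a second convention: what follows is electronic energy at ωB97M-V/def2-TZVP on geometries from B3LYP-D3(BJ)/def2-SVP in the gas phase wherever nothing else is named, with each barrier counted from the minimum at the reactant end of the path. The calculation gives a barrier of 65.4 kcal/mol in electronic energy above the minimum at the reactant end of the path at ωB97M-V/def2-TZVP//B3LYP-D3(BJ)/def2-SVP in the gas phase. For the whole step it gives a reaction energy of 44.3 kcal/mol in electronic energy between the minima at the two ends of the path at ωB97M-V/def2-TZVP//B3LYP-D3(BJ)/def2-SVP in the gas phase.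

Now we go through the items one at a time. On the height of the climb: the blind forecast of 65.0 kcal/mol for the barrier in electronic energy above the minimum at the reactant end of the path at ωB97M-V/def2-TZVP//B3LYP-D3(BJ)/def2-SVP in the gas phase came out 0.4 kcal/mol too low, which counts as a hit. On the position of the saddle point: the blind forecast that the transition state would be late holds: the saddle point is late. On the forming bond: the blind forecast of 2.10 Å for C9-C1 at the transition state came out 0.11 Å too long, which counts as a hit. On the breaking bond: the forecast of 1.95 Å for C7-C9 came out 0.35 Å too short.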